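`COC(=O)OC[C@:8]1([F:2])[N:9]=[N:3]1`

Look at carbon C8 in this reaction and see what it carries: fluorine F2, a methylene group whose oxygen belongs to a methyl carbonate, and the two nitrogens N9 and N3: `COC(=O)OC[C@:8]1([F:2])[N:9]=[N:3]1>>COC(=O)OC[C:8][F:2].[N:9]#[N:3]`. As drawn, from left to right, this step is a loss of dinitrogen from a diazirine to a carbene. What do you have on the left? The reactant, `COC(=O)OC[C:8]1([F:2])[N:9]=[N:3]1`, is a single molecule with a three-membered ring made of one carbon and two nitrogens. A double bond joins N9 to N3 in that ring. And what do you have on the right? You have two separate molecules, the carbene `COC(=O)OC[C:8][F:2]` and dinitrogen `[N:9]#[N:3]`. Which bonds are gone? C8-N9 breaks and C8-N3 breaks, and the ring is gone with them. Which bonds are new? No pair of atoms that stands apart on the left is bonded on the right, but N9-N3, present on both sides, rises to a triple bond. And what does C8 look like on the right? It is bonded to just F2 and the methylene carbon, and no hydrogen sits on it. The energies are electronic, in the gas phase; each reaction energy is taken between the separate, relaxed molecules of the two sides; one set of geometries, optimised at B3LYP-D3(BJ)/def2-SVP, serves both levels. This step's reaction energy is 11.8 kcal/mol at B3LYP-D3(BJ)/def2-SVP and 4.8 kcal/mol at B3LYP-D3(BJ)/def2-TZVP; that is a shift of -7.0 kcal/mol. Within the class, over 107 counted steps, the shift has a median of -7.9 kcal/mol, eight of ten from -8.5 kcal/mol to -7.2 kcal/mol; among those counted, this step lies over that span. For a further step of this class, its reaction energy at B3LYP-D3(BJ)/def2-SVP less 7.9 kcal/mol stands for the one at B3LYP-D3(BJ)/def2-TZVP; the margin is 0.7 kcal/mol (how far the span above reaches from its median); that margin is on the change of level alone. Worked on this step, 11.8 kcal/mol less 7.9 kcal/mol makes 3.9 kcal/mol; the calculation at B3LYP-D3(BJ)/def2-TZVP has 4.8 kcal/mol, 0.9 kcal/mol away, outside the margin.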